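`C=[C:3](C)[CH2:8][C:5](ON)=[O:6]`

Two bonds have to trade places in this rearrangement: C3-O6 forms and C3-C8 breaks. In the reactant `C=[C:3](C)[CH2:8][C:5](ON)=[O:6]`, the substituted vinyl carbon C3 is attached to the methylene carbon C8, which in turn is attached to the carbonyl carbon C5; the carbonyl oxygen O6 is bonded to C5 alone. In the product `C=[C:3](C)[O:6][C:5](ON)=[CH2:8]`, C3 is attached to O6, and C8 has become a terminal methylene group on C5. As drawn, C5-C8 rises to a double bond while C5-O6 drops to a single bond. The vinyl group is thus handed from carbon to oxygen across the intervening C5, and the whole step reads `C=[C:3](C)[CH2:8][C:5](ON)=[O:6]>>C=[C:3](C)[O:6][C:5](ON)=[CH2:8]`. At the saddle point the reacting atoms C3, C8, C5 and O6 form a ring of four atoms.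

The saddle point and the minima on both sides of it were optimised at one level only, B3LYP-D3(BJ)/def2-SVP; every other level treated below enters as a single point on those structures. What this case can show is therefore limited to these levels and this saddle point. Three questions are open. How high is the barrier of such a four-atom shift? What does the dispersion term contribute to it? And how far does the number differ when the energy is evaluated at another level?

A convention has to be fixed ahead of any energy: the level is B3LYP-D3(BJ)/def2-SVP in the gas phase and the energies are given in electronic energy, unless something else is named; a barrier is counted from the minimum at the reactant end of the path.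

The dispersion term is taken up at the start of the comparison: at B3LYP-D3(BJ)/def2-SVP, in electronic energy, the D3(BJ) dispersion term moves the barrier, counted from the minimum at the reactant end of the path, by 0.1 kcal/mol, which counts as about the same. The triple-zeta single points come next, one functional after the other. For the Minnesota level, going from B3LYP-D3(BJ)/def2-SVP to M06-2X/def2-TZVP//B3LYP-D3(BJ)/def2-SVP, in electronic energy in the gas phase, raises the barrier, counted from the minimum at the reactant end of the path, by 2.2 kcal/mol. For the range-separated level, going from B3LYP-D3(BJ)/def2-SVP to ωB97M-V/def2-TZVP//B3LYP-D3(BJ)/def2-SVP, in electronic energy in the gas phase, moves the barrier, counted from the minimum at the reactant end of the path, by 0.9 kcal/mol, which counts as about the same.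

With the shifts stated, the barriers themselves can be set out in the same sequence: keeping the structures of the saddle point and of the minima on both sides as B3LYP-D3(BJ)/def2-SVP gave them, the barrier in electronic energy above the minimum at the reactant end of the path in the gas phase is 88.4 kcal/mol at B3LYP-D3(BJ)/def2-SVP, 88.6 kcal/mol at B3LYP/def2-SVP, 90.6 kcal/mol at M06-2X/def2-TZVP and 89.3 kcal/mol at ωB97M-V/def2-TZVP.

The energy separating the two minima is a distinct matter, and it is treated level by level as well. At the geometry's own level the calculation yields a reaction energy in electronic energy between the minima at the two ends of the path at B3LYP-D3(BJ)/def2-SVP in the gas phase that comes to 29.3 kcal/mol. Leaving the dispersion term out gives a reaction energy in electronic energy between the minima at the two ends of the path at B3LYP/def2-SVP//B3LYP-D3(BJ)/def2-SVP in the gas phase that comes to 28.9 kcal/mol. The single points of the next level give a reaction energy in electronic energy between the minima at the two ends of the path at M06-2X/def2-TZVP//B3LYP-D3(BJ)/def2-SVP in the gas phase that comes to 27.1 kcal/mol. The remaining level completes the set with a reaction energy in electronic energy between the minima at the two ends of the path at ωB97M-V/def2-TZVP//B3LYP-D3(BJ)/def2-SVP in the gas phase that comes to 29.6 kcal/mol.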